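Here is compound P: `c1(s[c:7](cn1)-[c:10]1ccn[cH:1][c:6]1-[c:5]1[cH:4]ccc[c:9]1[CH:11](C)[CH3:12])NCCC`. Put your finger on the free end of the propyl chain and walk in. The chain ends at an amine nitrogen, and that nitrogen sits on the thiazole carbon between the ring sulfur and the ring nitrogen. Across the ring, C7 stands next to the sulfur and bonds to C10 of a pyridine. C10 and C6 are neighbours in that pyridine, and C1, on the other side of C6, sits next to the ring nitrogen. From C6 the bond C6-C5 leads out to a benzene ring, and that is our moving part. C9, beside C5 on the benzene, carries an isopropyl group through C9-C11, with C12 as a methyl carbon of that group.

Now compound Q: `c1[cH:13][c:18]([c:19](-[c:14]2cocc2)cn1)-[c:15]1[c:16](nc(n[cH:20]1)N)C1CC1`. This time begin at the amino group, which sits on the pyrimidine carbon between the ring nitrogens. Step over a ring nitrogen to C16, which holds a cyclopropyl group, then on to C15. The bond C18-C15 leads from there to a pyridine, and this is the moving part here. C19, the neighbour of C18 in that pyridine, carries a furan through C19-C14.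

The neural network potential OrbMol v2 provided both energies and geometries. Both moving parts start from a pyridine with an aromatic ring on the carbon next door, while the other end of the axis is a benzene in compound P and a pyrimidine in compound Q. The step, each time, is the passage of two linked aromatic rings through a common plane. Of the four atoms beside the axis of compound P, C1 bears a hydrogen, C10 bears an aryl ring, C4 bears a hydrogen and C9 bears a branched alkyl carbon. Around C18-C15 of compound Q, C13 bears a hydrogen, C19 bears an aryl ring, C20 bears a hydrogen and C16 bears a branched alkyl carbon. Read in kind, the neighbours repeat from drawing to drawing, yet the branched carbon is isopropyl against cyclopropyl, and the aryl ring is thiazole against furan. These molecules differ in more than the groups beside the axis.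

Take compound P first and watch the ring edges as they go by. Going through the plane brings C10 of compound P past C4 and C1 past C9. At the top of the barrier the twist about C6-C5 of compound P comes to 1°; it is about 70° in the starting form and about 75° in the final form. The dihedral angle C10-C6-C5-C9 of compound P measures 180° at the top of the barrier, and at the top of the barrier the angle C1-C6-C5 of compound P comes to 121°; it is 120° in the starting form and 119° in the final form. At the top of the barrier, where C10 of compound P meets C4, C7···H4 is down to 2.11 Å. At the top of the barrier, where C1 of compound P meets C9, H1···H11 is down to 1.74 Å. C7-C10 of compound P turns as well on the way. A turn about C9-C11 of compound P comes with the motion, and the dihedral angle C5-C9-C11-C12 of compound P is -96° at the top of the barrier. The scale is gas-phase electronic energy, from the first minimum. The turn passes over a saddle point 22.4 kcal/mol above the start for compound P. A single starting conformer stands behind each barrier. Counted from the start, the final form of compound P is 1.5 kcal/mol higher. That leaves a barrier of 20.9 kcal/mol for the way back of compound P. The potential imitates ωB97M-V with def2-TZVPD.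

Now the same walk on the other axis. Going through the plane brings C19 of compound Q past C20 and C13 past C16. In the starting form the twist about C18-C15 of compound Q is about 75°, at the top of the barrier 3°, in the final form about 75°. On the edge where C19 of compound Q faces C20, the closest contact at the top of the barrier is C14···H20 at 2.19 Å. The group joined through C19-C14 of compound Q turns as well. The other turn costs a barrier of 15.1 kcal/mol for compound Q. One saddle point was located in each molecule, and more may exist. The end minus the start of compound Q comes to 0.3 kcal/mol, and the two count as level. Compound P has the higher barrier, 7.3 kcal/mol above that of compound Q.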